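`[OH+]=C([CH:8]=[CH2:4])/[C:5](C(F)(F)F)=[CH:1]/[c:9]1ccccc1`

One bond has to be made, C4-C1, and the drawing marks none to be broken. Here is the whole change, left to right: `[OH+]=C([CH:8]=[CH2:4])/[C:5](C(F)(F)F)=[CH:1]/[c:9]1ccccc1>>OC1=[C:5](C(F)(F)F)[C@@H:1]([c:9]2ccccc2)[CH2:4][CH+:8]1`. The step drawn here, read from left to right, is a Nazarov cyclisation.

Start on the left. C4 is the methylene end of the vinyl group, and its neighbour C8 is joined to the carbon that carries the charged oxygen. On the other side of that carbon sits C5, which holds the trifluoromethyl group and is double-bonded to C1. C1 holds one hydrogen and carries the phenyl ring through C9. So the atoms that have to meet, C4 and C1, stand at the two ends of a chain of five carbons.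

The molecule on the right, `OC1=[C:5](C(F)(F)F)[C@@H:1]([c:9]2ccccc2)[CH2:4][CH+:8]1`, holds a five-membered ring. Throughout, by bond order is meant the Wiberg bond order in the IAO basis, by charge the IAO charge. On that right side C4-C8 drops to a single bond, and C5-C1 drops to a single bond as well, as does the carbon-oxygen double bond. C4 keeps its two hydrogens, C8 and C1 keep one each. C1 is a stereocentre there, with the phenyl ring, a hydrogen, C4 and C5 on it. C5 still holds the trifluoromethyl group and is now double-bonded to the ring carbon that bears the hydroxyl group. The positive charge, drawn on the oxygen on the left, is drawn on C8 on the right. Nothing in the drawing touches the three fluorines or the six carbons of the phenyl ring.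

From here on, energies are given in electronic energy at B3LYP-D3(BJ)/def2-SVP in the gas phase, unless something else is named, and a barrier is counted from the minimum at the reactant end of the path. The atoms to watch are C4 and C1, and at 4% of the stretch of the path in which the bonds change the electronic energy at B3LYP-D3(BJ)/def2-SVP in the gas phase is 7.3 kcal/mol above the minimum at the reactant end of the path, with C4-C1 at 2.60 Å (bond order 0.08).

Where does the transition state lie? The transition state comes at 55% of the stretch of the path in which the bonds change. How close are C4 and C1 at about that stage? At 49% of the stretch of the path in which the bonds change the electronic energy at B3LYP-D3(BJ)/def2-SVP in the gas phase is 19.1 kcal/mol above the minimum at the reactant end of the path, with C4-C1 at 2.05 Å (bond order 0.41). How high is the transition state? The calculation gives a barrier of 19.7 kcal/mol in electronic energy above the minimum at the reactant end of the path at B3LYP-D3(BJ)/def2-SVP in the gas phase. Beside it stands a barrier of 17.2 kcal/mol in electronic energy above the minimum at the reactant end of the path at ωB97M-V/def2-TZVP//B3LYP-D3(BJ)/def2-SVP in the gas phase. How far has the bond change come there? Judged by how far the bond change has come at the transition state, 51% (under 40% early, over 60% late), the transition state is central; the per cent of the stretch says where it lies on the way, which is another measure. What of C4-C1 itself? C4-C1 is half changed at 55% of the stretch of the path in which the bonds change. The path has a single stage.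

C4 and C1 stay the atoms to watch, and at 100% of the stretch of the path in which the bonds change the electronic energy at B3LYP-D3(BJ)/def2-SVP in the gas phase is 12.5 kcal/mol above the minimum at the reactant end of the path, with C4-C1 at 1.57 Å (bond order 0.93). At 100% of that stretch the path is not yet at its end: the energy there lies 2.8 kcal/mol above the minimum at the product end of the path. The step carries a reaction energy in electronic energy between the minima at the two ends of the path at B3LYP-D3(BJ)/def2-SVP in the gas phase that comes to 9.7 kcal/mol.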